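Structures first. The diene is `[CH2:6]=[CH:4]/[CH:9]=[CH:1]/F` in the fluoro member and `[CH2:6]=[CH:4]/[CH:9]=[CH:1]/C(F)(F)F` in the trifluoromethyl member, and both meet the same quinone, `O=C1C=CC(=O)[C:7](Br)=[CH:2]1`. On the quinone, C7 carries the bromine and C2 carries a hydrogen, and each of these two carbons sits next to a carbonyl carbon. The diene chain runs C1, C9, C4, C6, with a methylene end at C6. The one change between the members is the group on C1, and that group sits directly on a reacting atom.

Two bonds form: C1-C7 and C6-C2. C4-C9 rises to a double bond, while C6-C4, C9-C1 and C2-C7 each drop to a single bond. The new bond at C1 joins the carbon with the varied group to the carbon with the bromine, so those two substituents end up on neighbouring atoms in `O=C1C=CC(=O)[C@@]2(Br)[C@H](F)C=CC[C@@H]12` and `O=C1C=CC(=O)[C@@]2(Br)[C@@H]1CC=C[C@@H]2C(F)(F)F`. In both members the transition state is exo, with the reacting atoms in a ring of six atoms.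

The forecaster reasoned that the lone pairs of fluorine would donate into the diene and its inductive pull would work the other way, so that the two effects would largely cancel. It expected fluorine to add essentially no demand at the forming C1-C7 bond. The forecaster reasoned that the trifluoromethyl group would only withdraw electrons and would offer no lone pairs. It expected that pull to lower the occupied diene orbital and weaken its interaction with the empty orbital of the quinone. The forecaster pictured the trifluoromethyl group close to the bromine on C7 and thought the approach would have to distort. The forecaster expected the fluoro member to have the lower barrier. The forecaster judged neither handicap prohibitive and guessed a definite size for the gap.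

Before any number: unless something else is named, an energy here is an electronic energy at ωB97M-V/def2-TZVP on geometries from B3LYP-D3(BJ)/def2-SVP in the gas phase, and a barrier is counted from the separated molecules. The blind forecast that the fluoro member would have the lower barrier holds: the barrier in electronic energy above the separated molecules at ωB97M-V/def2-TZVP//B3LYP-D3(BJ)/def2-SVP in the gas phase for the trifluoromethyl member, 20.0 kcal/mol, is higher than that for the fluoro member, 17.0 kcal/mol. On the size of the gap, the blind forecast of 3.0 kcal/mol for the gap by which the fluoro member would lie below the other, both barriers taken in electronic energy above the separated molecules at ωB97M-V/def2-TZVP//B3LYP-D3(BJ)/def2-SVP in the gas phase, came out exactly right, which counts as a hit. Read from the fluoro member across to the trifluoromethyl member, the barrier in electronic energy above the separated molecules at ωB97M-V/def2-TZVP//B3LYP-D3(BJ)/def2-SVP in the gas phase of the trifluoromethyl member lies 3.0 kcal/mol above that of the fluoro member.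

Next, the two saddle points, one bond at a time. Bond progress needs its convention: bond orders are Wiberg bond orders in the IAO basis, at B3LYP-D3(BJ)/def2-SVP. The varied group stands on C1. The bond to ask about is C1-C7, with C6-C2 at the methylene end as its partner. At the transition state of the fluoro member, C1-C7 is less advanced than C6-C2. Now with the trifluoromethyl group on C1: at the transition state of the trifluoromethyl member, C1-C7 is less advanced than C6-C2. Setting the two side by side, the two members are about the same in the mean share of their change in bond order that the two forming bonds have made, the share of its change in bond order that C6-C2 has made, the share of its change in bond order that C1-C7 has made and the synchronicity, all at the transition state. As for their place on the path, the transition state is early in both members.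

Then the other end of the step, where C4-C9 is the double bond of the new ring in the product and C2-C7 is a single bond. Going over to the products, the reaction energy in electronic energy between the separate, relaxed molecules of the two sides at ωB97M-V/def2-TZVP//B3LYP-D3(BJ)/def2-SVP in the gas phase for the trifluoromethyl member, -41.8 kcal/mol, is higher than that for the fluoro member, -44.7 kcal/mol. To set beside the first pair of barriers, the barrier in electronic energy above the separated molecules at B3LYP-D3(BJ)/def2-SVP in the gas phase for the trifluoromethyl member, 13.0 kcal/mol, is higher than that for the fluoro member, 10.8 kcal/mol.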